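`C[Se@:3](=[O:5])[C:8](C)(C)[CH2:4]c1c(F)c(F)c(F)c(F)c1F`

Which bonds have to be made and broken among H4, O5, C4, C8 and Se3? You can read them off the reaction as drawn: `C[Se@:3](=[O:5])[C:8](C)(C)[CH2:4]c1c(F)c(F)c(F)c(F)c1F>>C[Se:3][OH:5].C[C:8](C)=[CH:4]c1c(F)c(F)c(F)c(F)c1F`.

As drawn, from left to right, this step is a selenoxide syn elimination.

What do you have on the left? One molecule, `C[Se@:3](=[O:5])[C:8](C)(C)[CH2:4]c1c(F)c(F)c(F)c(F)c1F`. Its selenium, Se3, carries a methyl group, the oxygen O5 on a double bond, and C8, and the drawing marks Se3 as a stereocentre. C8 carries two methyl groups besides Se3 and C4. C4 is a methylene carbon: it carries H4, a second hydrogen and a fluorinated benzene ring. How is that ring substituted? Five of its six carbons carry fluorine, and the sixth carries the side chain. As drawn, O5 and H4 stand at the two ends of a chain that runs through Se3, C8 and C4.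

What do you find on the right? Two molecules. One is `C[Se:3][OH:5]`: Se3 has two single bonds, to its methyl carbon and to O5, and O5 bears the former H4. The other is `C[C:8](C)=[CH:4]c1c(F)c(F)c(F)c(F)c1F`, an alkene whose C8 end bears the two methyl groups and whose C4 end bears the ring and one hydrogen.

Now take the bonds one at a time. H4-O5 forms, and it is the new bond to hydrogen on the product side. H4-C4 breaks: H4 passes from C4 to O5. C8-Se3 breaks, and that is where the two product molecules part. C4-C8 rises to a double bond. And selenium with oxygen? Their bond is drawn double on the left and single on the right.

The geometries come from B3LYP-D3(BJ)/def2-SVP and stay the same at both levels; by reaction energy is meant the difference between the separate, relaxed molecules of the two sides; the energies are electronic, in the gas phase.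

At M06-2X/def2-TZVP this step's reaction energy is -1.3 kcal/mol; at ωB97M-V/def2-TZVP it is 0.2 kcal/mol: a shift of +1.5 kcal/mol; the two levels give the reaction energy opposite signs.

Over 99 counted steps of this class, the shift has its median at +1.0 kcal/mol; +0.6 kcal/mol to +1.4 kcal/mol holds eight of ten; this step, one of those counted, lies over that span.

Given a further step of the class, add 1.0 kcal/mol to the value at M06-2X/def2-TZVP, and the result estimates that step's reaction energy at ωB97M-V/def2-TZVP, give or take 0.4 kcal/mol, that span's farthest reach from its median; the margin tells how well the one level can stand in for the other in this class, not how accurate either is.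

On this step: -1.3 kcal/mol plus 1.0 kcal/mol gives -0.3 kcal/mol; the calculation at ωB97M-V/def2-TZVP has 0.2 kcal/mol; the two values lie 0.5 kcal/mol apart, outside the margin.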